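`[CH2:2]=[O+:7][O-:9].Clc1cccc([CH:6]=[CH2:1])c1`

The one place that changes in this set is the group on C6 of the alkene, and eleven groups are tried there: 3-chlorophenyl, 3-cyanophenyl, benzyl, 3-methoxyphenyl, isobutyl, 2-thienyl, pentafluorophenyl, 3-fluorophenyl, 4-bromophenyl, 3-thienyl and trimethylsiloxy. The other partner is always the same small molecule, `[CH2:2]=[O+:7][O-:9]`, with C2 joined to O7 and O7 joined to O9. One member as drawn is enough to see the change: `[CH2:2]=[O+:7][O-:9].Clc1cccc([CH:6]=[CH2:1])c1>>Clc1cccc([C@@H:6]2[CH2:2][O:7][O:9][CH2:1]2)c1`.

Read that reaction from left to right. C2-C6 forms and O9-C1 forms. The two ends of the small molecule end up tied to the two ends of the alkene. C2-O7 drops to a single bond, and C6-C1 drops to a single bond. The product as drawn is a five-membered ring with two oxygens joined to each other. The varied group stands on C6, the carbon that takes up C2. C1, the other alkene carbon, carries only hydrogens and takes up O9.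

What differs, then, is the atom bonded directly to C6 and what lies beyond it. In six members it is a carbon of a benzene ring bearing halogen, cyano or methoxy: 3-chlorophenyl, 3-cyanophenyl, 3-methoxyphenyl, 3-fluorophenyl, 4-bromophenyl and pentafluorophenyl. In the two thienyl members it is a carbon of a sulfur-containing ring. In 2-thienyl that carbon is bonded to the sulfur, and in 3-thienyl it is bonded to two ring carbons. In benzyl and isobutyl it is a methylene carbon, and the phenyl ring or the branch is attached to that methylene. In trimethylsiloxy it is an oxygen, the one member with a non-carbon atom on C6.

Three things are open for anyone choosing among these alkenes. How high is the barrier from member to member? How far has the reaction got at the transition state? And which distance at the transition state goes along with the barrier?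

Now the energies. The level is ωB97M-V/def2-TZVP//B3LYP-D3(BJ)/def2-SVP in the gas phase and the energies are given in electronic energy, unless something else is named; a barrier is counted from the separated molecules. In the calculation, the barrier in electronic energy above the separated molecules at ωB97M-V/def2-TZVP//B3LYP-D3(BJ)/def2-SVP in the gas phase for the 3-chlorophenyl member, -4.2 kcal/mol, and that for the 3-cyanophenyl member, -4.4 kcal/mol, are about the same. Next to these, the barrier in electronic energy above the separated molecules at ωB97M-V/def2-TZVP//B3LYP-D3(BJ)/def2-SVP in the gas phase for the 3-fluorophenyl member, -4.1 kcal/mol, and that for the 4-bromophenyl member, -4.1 kcal/mol, are about the same. Set a methylene member beside a phenyl one and the barrier in electronic energy above the separated molecules at ωB97M-V/def2-TZVP//B3LYP-D3(BJ)/def2-SVP in the gas phase for the benzyl member, -2.6 kcal/mol, is higher than that for the 3-methoxyphenyl member, -4.8 kcal/mol. Likewise for a thienyl ring against a phenyl ring, the barrier in electronic energy above the separated molecules at ωB97M-V/def2-TZVP//B3LYP-D3(BJ)/def2-SVP in the gas phase for the 2-thienyl member, -2.5 kcal/mol, and that for the pentafluorophenyl member, -2.9 kcal/mol, are about the same. The remaining thienyl ring comes out with a -3.1 kcal/mol barrier in electronic energy above the separated molecules at ωB97M-V/def2-TZVP//B3LYP-D3(BJ)/def2-SVP in the gas phase for the 3-thienyl member. The remaining carbon chain has a -1.3 kcal/mol barrier in electronic energy above the separated molecules at ωB97M-V/def2-TZVP//B3LYP-D3(BJ)/def2-SVP in the gas phase for the isobutyl member. The highest barrier in electronic energy above the separated molecules at ωB97M-V/def2-TZVP//B3LYP-D3(BJ)/def2-SVP in the gas phase in the series is -0.1 kcal/mol, for the trimethylsiloxy member. The whole set covers a range of 4.7 kcal/mol between the lowest and the highest value of the barrier in electronic energy above the separated molecules at ωB97M-V/def2-TZVP//B3LYP-D3(BJ)/def2-SVP in the gas phase in the series.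

Now the transition state itself. Bond orders are Wiberg bond orders in the IAO basis, at B3LYP-D3(BJ)/def2-SVP. How far have the two new bonds got, and is one in front of the other? The transition state is early in all eleven members. The two forming bonds have made 19% of their change in bond order on average at the transition state of the 3-chlorophenyl member, and O9-C1 and C2-C6 are about equally far along at the transition state of the 3-chlorophenyl member. The group with oxygen on C6 gets its own look: the two forming bonds have made 22% of their change in bond order on average at the transition state of the trimethylsiloxy member, and C2-C6 and O9-C1 are about equally far along at the transition state of the trimethylsiloxy member.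

Next come the distances, starting with the bond to O9. In rising order of the length of O9-C1 at the transition state: the 2-thienyl member, 2.31 Å, and the pentafluorophenyl member, 2.31 Å, about the same; the 3-cyanophenyl member, 2.35 Å, and the 3-thienyl member, 2.35 Å, and the 3-chlorophenyl member, 2.36 Å, and the 3-fluorophenyl member, 2.36 Å, and the 4-bromophenyl member, 2.36 Å, and the 3-methoxyphenyl member, 2.37 Å, and the benzyl member, 2.37 Å, about the same; the isobutyl member, 2.42 Å, and the trimethylsiloxy member, 2.42 Å, about the same. Does the O9-C1 distance go along with the barrier? Among the eleven members, in eighteen of the twenty-eight pairs that differ in both, the lower barrier in electronic energy above the separated molecules at ωB97M-V/def2-TZVP//B3LYP-D3(BJ)/def2-SVP in the gas phase goes with the shorter O9-C1 distance at the transition state, in the other ten with the longer: the two do not go one way together; in nine further pairs the barrier differs though that distance does not.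

Now C2-C6, the bond to the carbon that carries the varied group. Among the phenyl rings with substituents, the optimised structures have a C2-C6 distance of 2.44 Å at the transition state of the 3-methoxyphenyl member, a C2-C6 distance of 2.47 Å at the transition state of the 3-chlorophenyl member and a C2-C6 distance of 2.47 Å at the transition state of the 4-bromophenyl member. Also in that grouping stand a C2-C6 distance of 2.48 Å at the transition state of the 3-fluorophenyl member, a C2-C6 distance of 2.48 Å at the transition state of the 3-cyanophenyl member and a C2-C6 distance of 2.48 Å at the transition state of the pentafluorophenyl member. The thienyl pair has a C2-C6 distance of 2.44 Å at the transition state of the 2-thienyl member and a C2-C6 distance of 2.44 Å at the transition state of the 3-thienyl member. The two methylene members have a C2-C6 distance of 2.41 Å at the transition state of the benzyl member and a C2-C6 distance of 2.44 Å at the transition state of the isobutyl member. With oxygen on C6 there is a C2-C6 distance of 2.32 Å at the transition state of the trimethylsiloxy member. Does this distance go along with the barrier? Among the eleven members, in twenty of the twenty-one pairs that differ in both, the lower barrier in electronic energy above the separated molecules at ωB97M-V/def2-TZVP//B3LYP-D3(BJ)/def2-SVP in the gas phase goes with the longer C2-C6 distance at the transition state, in the other one with the shorter; in sixteen further pairs the barrier differs though that distance does not.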